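What sits on the reacting atoms, as drawn? Take the ketene, `O=[C:6]=[CH2:1]`: C1 is its methylene end, and C6, next to it, carries the oxygen. Take the alkyne, `COC[C:8]#[CH:5]`: C5 bears one hydrogen, and C8 bears a methoxymethyl group, with its ether oxygen one carbon away from the triple bond. On the other side stands one molecule, `COC[C:8]1=[CH:5][C:6](=O)[CH2:1]1`. The step drawn here, read from left to right, is a [2+2] cycloaddition of a ketene with an alkyne to a cyclobutenone. Which bonds are new on the product side? You find two: C1-C8 forms, joining the methylene end of the ketene to the alkyne carbon with the methoxymethyl group, and C6-C5 forms, joining the ketene carbon with the oxygen to the alkyne carbon with the hydrogen. Is any bond gone? None breaks as drawn. C1-C6 drops to a single bond, and C5-C8, triple in the alkyne, is a double bond in the product. Both levels are run on one set of geometries, from B3LYP-D3(BJ)/def2-SVP; all energies are electronic energies in the gas phase; by reaction energy is meant the difference between the separate, relaxed molecules of the two sides. From B3LYP/def2-SVP to B3LYP-D3(BJ)/def2-SVP this step's reaction energy goes from -39.2 kcal/mol to -43.4 kcal/mol: a shift of -4.2 kcal/mol. For this class (76 counted steps), the same change of level shifts the reaction energy by -5.5 kcal/mol in the median, by -7.5 kcal/mol to -4.1 kcal/mol in eight of ten; this step, one of those counted, lies inside that span. As to a further step of the class, take 5.5 kcal/mol off the value at B3LYP/def2-SVP, and the result estimates that step's reaction energy at B3LYP-D3(BJ)/def2-SVP, usually to within 2.0 kcal/mol (how far that span reaches from its median); such a margin covers the move from one level to the other and says nothing of the error left at the second. For this step the rule yields -39.2 kcal/mol less 5.5 kcal/mol, that is -44.7 kcal/mol; at B3LYP-D3(BJ)/def2-SVP the calculation gives -43.4 kcal/mol; the difference, 1.3 kcal/mol, is inside the margin.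

How often such an estimate holds was counted on some computed cases of the class; for further cases it may hold less often.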